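In `C/[CH:3]=[N+:4](/C)[O-:7].CC(=O)[C:9](C)=[CH2:5]>>CC(=O)[C@@:9]1(C)[O:7][N:4](C)[C@@H:3](C)[CH2:5]1` the new bonds to make are C3-C5 and O7-C9. C3-N4 drops to a single bond, and C5-C9 drops to a single bond.

The step drawn here, read from left to right, is a 1,3-dipolar cycloaddition of a nitrone to an alkene.

Look at the drawing from the left. N4 carries a methyl group and the formal plus charge, O7 carries the formal minus charge, and C3 bears a methyl group and a hydrogen. On the alkene, C5 is a methylene end, and C9 carries a methyl group and the acetyl group. On the right both charges are gone, and C3, N4, O7, C9 and C5 make up a five-membered ring.

The transition state is exo, with the acetyl carbonyl group s-cis to the reacting C5-C9 double bond. It and the minima on both sides were optimised at B3LYP-D3(BJ)/def2-SVP, and every other level here is a single point on those geometries. How high is the barrier for this pair of molecules? How far does that number differ at the other levels, and what becomes of the reaction energy? Here the level is B3LYP-D3(BJ)/def2-SVP in the gas phase, energies are told in electronic energy and a barrier is measured from the separated molecules, save where something else is named.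

Start with the shifts, and take first the levels that share the basis set of the geometry's own level. With B3LYP-D3(BJ)/def2-SVP as the reference, B3LYP/def2-SVP//B3LYP-D3(BJ)/def2-SVP gives a barrier, counted from the separated molecules, that is 9.5 kcal/mol higher, in electronic energy in the gas phase. Staying with that basis set, with B3LYP-D3(BJ)/def2-SVP as the reference, PBE0-D3(BJ)/def2-SVP//B3LYP-D3(BJ)/def2-SVP gives a barrier, counted from the separated molecules, that is 1.1 kcal/mol lower, in electronic energy in the gas phase.

Then come the two levels that share a different basis set. With B3LYP-D3(BJ)/def2-SVP as the reference, M06-2X/def2-TZVP//B3LYP-D3(BJ)/def2-SVP gives a barrier, counted from the separated molecules, that is 8.5 kcal/mol higher, in electronic energy in the gas phase. In the same way, with B3LYP-D3(BJ)/def2-SVP as the reference, ωB97X-D/def2-TZVP//B3LYP-D3(BJ)/def2-SVP gives a barrier, counted from the separated molecules, that is 8.9 kcal/mol higher, in electronic energy in the gas phase.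

Now the barriers themselves, in the same sequence. The geometry's own level yields a barrier that comes to 5.4 kcal/mol in electronic energy above the separated molecules at B3LYP-D3(BJ)/def2-SVP in the gas phase. Next stands a barrier that comes to 14.9 kcal/mol in electronic energy above the separated molecules at B3LYP/def2-SVP//B3LYP-D3(BJ)/def2-SVP in the gas phase. The sequence continues with a barrier that comes to 4.3 kcal/mol in electronic energy above the separated molecules at PBE0-D3(BJ)/def2-SVP//B3LYP-D3(BJ)/def2-SVP in the gas phase. Then comes a barrier that comes to 13.9 kcal/mol in electronic energy above the separated molecules at M06-2X/def2-TZVP//B3LYP-D3(BJ)/def2-SVP in the gas phase. The set closes with a barrier that comes to 14.3 kcal/mol in electronic energy above the separated molecules at ωB97X-D/def2-TZVP//B3LYP-D3(BJ)/def2-SVP in the gas phase.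

Now the reaction energy, from the two separate molecules on the left to the ring on the right. The geometry's own level assigns the step a -31.1 kcal/mol reaction energy in electronic energy between the separate, relaxed molecules of the two sides at B3LYP-D3(BJ)/def2-SVP in the gas phase. Next stands a -23.7 kcal/mol reaction energy in electronic energy between the separate, relaxed molecules of the two sides at B3LYP/def2-SVP//B3LYP-D3(BJ)/def2-SVP in the gas phase. The sequence continues with a -38.2 kcal/mol reaction energy in electronic energy between the separate, relaxed molecules of the two sides at PBE0-D3(BJ)/def2-SVP//B3LYP-D3(BJ)/def2-SVP in the gas phase. Then comes a -32.8 kcal/mol reaction energy in electronic energy between the separate, relaxed molecules of the two sides at M06-2X/def2-TZVP//B3LYP-D3(BJ)/def2-SVP in the gas phase. The set closes with a -31.0 kcal/mol reaction energy in electronic energy between the separate, relaxed molecules of the two sides at ωB97X-D/def2-TZVP//B3LYP-D3(BJ)/def2-SVP in the gas phase.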